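`C[C:8]1(C)[O:1][CH:9]=[C:4]1C(=O)C(F)(F)F>>C[C:8](C)=[C:4](C(=O)C(F)(F)F)[CH:9]=[O:1]`

`C[C:8]1(C)[O:1][CH:9]=[C:4]1c1cc(F)cc(F)c1>>C[C:8](C)=[C:4](c1cc(F)cc(F)c1)[CH:9]=[O:1]`

The two reactions shown share their class: either one, taken from left to right as drawn, is a four-electron ring opening of a 2H-oxete.

A single group separates the two structures: the substituent on C4, a trifluoroacetyl group in the trifluoroacetyl member and a 3,5-difluorophenyl group in the 3,5-difluorophenyl member. On the left-hand side of each reaction stands a four-membered ring of one oxygen and three carbons. Its ring bonds are O1-C9, C9-C4, C4-C8 and O1-C8, with C9-C4 drawn double; C9 bears one hydrogen and C8 two methyl groups. On the right-hand side of each reaction stands an open chain in which C9 is a formyl carbon on C4. The ring is gone: O1-C8 breaks, and O1 remains bonded to C9 alone. O1-C9 rises to a double bond, C4-C8 rises to a double bond, and C9-C4 drops to a single bond. The changed group sits directly on C4, an atom whose bonds change, on the left-hand side and on the right-hand side alike. In the trifluoroacetyl member it is joined to C4 through its carbonyl carbon, with the three fluorine atoms on the neighbouring carbon. In the 3,5-difluorophenyl member it is joined to C4 through a carbon of the phenyl ring, with the two fluorine atoms on ring carbons that are not bonded to C4.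

Which member has the lower, that is the more negative, reaction energy is said only for differences above 1.0 kcal/mol; only the kind of energy changes; level and medium stay B3LYP-D3(BJ)/def2-SVP and the gas phase; neither kind of energy has structures of its own: structures and harmonic frequencies are those of B3LYP-D3(BJ)/def2-SVP; one definition serves both members: right-hand side less left-hand side, taken between the reactant and the product, each at its lowest located minimum; a molecule's zero-point-corrected energy takes in, beside the electronic energy, the energy that its harmonic vibrations keep at absolute zero.

In electronic energy the reaction energy of the trifluoroacetyl member is -13.3 kcal/mol and that of the 3,5-difluorophenyl member -18.4 kcal/mol; the difference comes to 5.1 kcal/mol, and the lower value belongs to the 3,5-difluorophenyl member.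

The trifluoroacetyl member's reaction energy in the zero-point-corrected energy amounts to -14.2 kcal/mol, the 3,5-difluorophenyl member's to -19.2 kcal/mol, so that the 3,5-difluorophenyl member lies 5.0 kcal/mol lower.

The 3,5-difluorophenyl member's reaction energy less the trifluoroacetyl member's equals the energy of an exchange on paper, in which the 3,5-difluorophenyl member's reaction runs forwards and the trifluoroacetyl member's backwards.

The step from electronic energy to the zero-point-corrected energy changes the reaction energy of the trifluoroacetyl member by -0.9 kcal/mol and that of the 3,5-difluorophenyl member by -0.8 kcal/mol; the difference reads -5.1 kcal/mol in electronic energy and -5.0 kcal/mol in the zero-point-corrected energy and so changes by 0.1 kcal/mol.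

From 263 reactions of this class 367 pairs were formed and counted: the median shift of a reaction energy is 0.5 kcal/mol in size, the median change of a difference 0.1 kcal/mol; eight in ten differences change by 0.3 kcal/mol or less; ranking is possible in electronic energy for 302 pairs: in the zero-point-corrected energy the ranking comes out the same in 297, opposite in none, too close to call in 5; this pair was itself counted for the class.

In the case of one more pair from this class, estimate the difference in the zero-point-corrected energy by the one in electronic energy; eight times out of ten the two lie within 0.3 kcal/mol; in 297 of the 302 ranked pairs the lower member stays the same; single reaction energies are shifted at least twice as much, 0.5 kcal/mol against 0.1 kcal/mol in the median; the accuracy of the harmonic treatment is not what these counts test.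

This pair: a change of 0.1 kcal/mol in the difference, within the 0.3 kcal/mol that covers eight pairs in ten; the 3,5-difluorophenyl member stays the lower member, in electronic energy and in the zero-point-corrected energy.

How often such an estimate holds was counted on some computed cases of the class; for further cases it may hold less often.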